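`C[N:7]1[C:4](=[O:2])[C:3](=O)[C:9](Cl)=[C:6]1c1cccc(C(F)(F)F)c1>>C/[N:7]=[C:6](\c1cccc(C(F)(F)F)c1)[C:9](Cl)=[C:3]=O.[C-:4]#[O+:2]`

`C[N:7]1[C:4](=[O:2])[C:3](=O)[C:9](Cl)=[C:6]1c1c(F)c(F)c(F)c(F)c1F>>C/[N:7]=[C:6](\c1c(F)c(F)c(F)c(F)c1F)[C:9](Cl)=[C:3]=O.[C-:4]#[O+:2]`

One class holds both reactions shown: taken from left to right as drawn, either one is a loss of carbon monoxide from a pyrrole-2,3-dione to an imidoylketene.

The 3-(trifluoromethyl)phenyl member and the pentafluorophenyl member share one plan on the left-hand side: a single molecule built on a five-membered ring that holds one nitrogen and four carbons. The ring runs N7, C4, C3, C9, C6 and back to N7. N7 carries a methyl group, C4 carries O2 as a carbonyl oxygen, C3 carries a second carbonyl oxygen, C9 carries chlorine, and C9 and C6 are joined by a double bond. The right-hand side of each member holds two molecules: an open chain and carbon monoxide, made up of C4 and O2. N7-C4 and C4-C3 are gone there, and no new pair of atoms is bonded. N7-C6 rises to a double bond. C3-C9 rises to a double bond, which gives the chain its ketene end, with C3 between C9 and its oxygen. C9-C6 drops to a single bond. C4-O2 is drawn double on the left-hand side and triple on the right-hand side. The one group changed is the aryl group on C6: 3-(trifluoromethyl)phenyl in one member, pentafluorophenyl in the other. On both sides it sits directly on C6, an atom whose bonds change; on the left-hand side C6 is a ring atom, and on the right-hand side it is the carbon of the N7-C6 double bond.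

Two reaction energies within 1.0 kcal/mol of each other are too close to call; otherwise the more negative one is named as the lower; structures are not part of the comparison: reactants and products are those of B3LYP-D3(BJ)/def2-SVP, and so are the harmonic frequencies; for both members the reaction energy is taken between the separate, relaxed molecules of the two sides, right-hand side less left-hand side; the level B3LYP-D3(BJ)/def2-SVP and the gas phase are common to the four reaction energies; the conditions behind a free energy are an ideal gas at 1 atm for each molecule, and 298.15 K; both reactions split one molecule into two; the entropy gained with the new free motion enters only the free energy, with a minus sign.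

The reaction energies in electronic energy are 46.2 kcal/mol (the 3-(trifluoromethyl)phenyl member) and 43.8 kcal/mol (the pentafluorophenyl member); the two differ by 2.4 kcal/mol, with the pentafluorophenyl member the lower.

In free energy, 29.3 kcal/mol is computed as the reaction energy of the 3-(trifluoromethyl)phenyl member, 27.1 kcal/mol as that of the pentafluorophenyl member: a difference of 2.2 kcal/mol, and the pentafluorophenyl member lies lower.

The difference, the pentafluorophenyl member's reaction energy less the 3-(trifluoromethyl)phenyl member's, is what a formal exchange would cost or give: the pentafluorophenyl member's reaction forwards together with the 3-(trifluoromethyl)phenyl member's backwards.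

From electronic energy to free energy, -16.9 kcal/mol is the shift of the 3-(trifluoromethyl)phenyl member's reaction energy and -16.7 kcal/mol that of the pentafluorophenyl member's; the difference reads -2.4 kcal/mol in electronic energy and -2.2 kcal/mol in free energy and so changes by 0.2 kcal/mol.

For 202 pairs from 139 reactions of the class, a pair's difference changes by a median of 0.4 kcal/mol, against 16.5 kcal/mol for a reaction energy alone, both as sizes; in eight pairs out of ten the change is 0.8 kcal/mol or less; for the 150 pairs that can be ranked in electronic energy, the ranking in free energy is the same in 144, reversed in none and too close to call in 6; that count includes this pair.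

Looking ahead to the next pair of this class, the difference in free energy can be put equal to the one in electronic energy, a rule that is off by 0.8 kcal/mol or less eight times out of ten; in 144 of the 150 ranked pairs the lower member stays the same; single reaction energies are shifted at least twice as much, 16.5 kcal/mol against 0.4 kcal/mol in the median; what is measured is the change of the kind of energy, not the error of the harmonic treatment.

Carried over unchanged, this pair's difference would be off by 0.2 kcal/mol, within the 0.8 kcal/mol allowed; the ranking is the same both times: the pentafluorophenyl member lies lower in electronic energy and in free energy.

How often such an estimate holds was counted on some computed cases of the class; for further cases it may hold less often.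

With the geometries unchanged, a better level, ωB97M-V/def2-TZVP, gives electronic reaction energies of +35.8 kcal/mol for the 3-(trifluoromethyl)phenyl member and +33.5 kcal/mol for the pentafluorophenyl member.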